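As drawn, the reactant `C/[CH:2]=[C:5](\C)N[C:9](C)=[O:3]` is an open chain in which one nitrogen atom carries two unsaturated carbon atoms. On one side stands C9, which bears a methyl group and the doubly bonded oxygen O3. On the other side stands C5, which bears a methyl group of its own and is doubly bonded to C2; C2 in turn carries a methyl group and a hydrogen atom. The labelled reaction is `C[C:9](N/[C:5](C)=[CH:2]/C)=[O:3]>>C[C:9]12N[C:5]1(C)[CH:2](C)[O:3]2`. In the product `C[CH:2]1[O:3][C:9]2(C)N[C:5]12C` two rings share one edge. A three-membered ring holds the nitrogen atom and two carbon atoms, and a four-membered ring holds the oxygen atom and three carbon atoms. To get there, C9-C5 forms and C2-O3 forms. In the drawn structures C5-C2 drops to a single bond, and C9-O3 drops to a single bond as well. At the saddle point the reacting atoms form a ring of four atoms.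

What would one expect from these structures alone? The forecaster reasoned that the step amounts to joining the carbon-oxygen double bond to the carbon-carbon double bond across a four-membered arrangement. It reasoned that such a closure would have to pass through a distorted geometry with poor overlap. The conjugation of the amide would be given up, and two small rings would have to be built. The forecaster therefore expected a large barrier, and it expected a late transition state that would look like the bicyclic product. On the sequence, the forecaster argued that C9 and C5 are both attached to the nitrogen atom and should need only a short motion to begin overlapping. The contact between C2 and O3 was thought to require the alkene end to swing round and the oxygen atom to give up its double-bond character. The forecaster concluded that C9-C5 would change before C2-O3, so that the path would run in two stages through a single transition state.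

Two conventions are needed for what comes next. On the energies, barriers are counted from the minimum at the reactant end of the path; unless something else is named they are given in electronic energy, in the gas phase, at B3LYP-D3(BJ)/def2-SVP. On the electronic descriptors, charges are IAO charges and bond orders are Wiberg bond orders in the IAO basis.

The path is followed from the reactant end, and the things to watch are the two contacts that become bonds. At the start of the relevant stretch the atoms and the energy stand as follows: 1% into the stretch of the path in which the bonds change, the electronic energy at B3LYP-D3(BJ)/def2-SVP in the gas phase stands at 61.8 kcal/mol above the minimum at the reactant end of the path; C9-C5 is 1.97 Å long (bond order 0.09), C2-O3 is 2.24 Å long (0.06). The next question is where the top of the profile lies. In the calculation the transition state comes at 45% of the stretch of the path in which the bonds change. Regarding its position, the blind forecast that the transition state would be late does not hold: judged by how far the bond changes have come, the transition state is central. The height of that top is a barrier in electronic energy above the minimum at the reactant end of the path at B3LYP-D3(BJ)/def2-SVP in the gas phase that comes to 90.2 kcal/mol. A single-point evaluation on the same geometries returns a barrier in electronic energy above the minimum at the reactant end of the path at ωB97M-V/def2-TZVP//B3LYP-D3(BJ)/def2-SVP in the gas phase that comes to 86.1 kcal/mol. As to the height, the blind forecast of 55.0 kcal/mol for the barrier in electronic energy above the minimum at the reactant end of the path at B3LYP-D3(BJ)/def2-SVP in the gas phase lies 35.2 kcal/mol under the calculated value.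

Beyond the top, the same two distances are worth reading again close to the product end of the stretch. There, 93% into the stretch of the path in which the bonds change, the electronic energy at B3LYP-D3(BJ)/def2-SVP in the gas phase stands at 65.3 kcal/mol above the minimum at the reactant end of the path; C9-C5 is 1.50 Å long (bond order 0.91), C2-O3 is 1.73 Å long (0.82).

How do the two new bonds stand to each other along the way? For the carbon-carbon contact, C9-C5 is half changed at 41% of the stretch of the path in which the bonds change, and for the carbon-oxygen contact, C2-O3 is half changed at 51% of that stretch. The blind forecast that C9-C5 would change before C2-O3 along the path has the numbers leaning in its favour: they put C9-C5 ahead, though not by enough on every measure for a firm call. Concerning the number of stages, the forecast that the path would run in two stages does not hold: along the path the bonds change in one stage.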